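The question: which bonds change in the step `C[C:4](=O)[C:5](N)=O.C[C:3]1=[CH:6]C1>>C[C:4](=O)[C@@:3]1(C)C[C@H:6]1[C:5](N)=O`, where does its barrier stand among the steps of its class, and what is to be allowed for on a next step of that class? What is called its class here: steps of two public data sets, computed anew, whose bonds form, break and change in order between the same elements and in the same pattern as this one's.

C3-C4 and C6-C5 are the two bonds to be made, C5-C4 is the bond to be broken, and C3-C6 drops to a single bond. The open-chain molecule `C[C:4](=O)[C:5](N)=O` is a chain of three carbons. C4 is a ketone carbon: it bears a methyl group and a double bond to oxygen. C5 is an amide carbon: it bears an amino group and a double bond to oxygen. The single bond C5-C4 joins these two carbonyl carbons directly.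

The other molecule, `C[C:3]1=[CH:6]C1`, is a methylcyclopropene. Its three-membered ring consists of C3, C6 and one unlabelled methylene carbon, and C3-C6 is the double bond of that ring. C3 bears the methyl group and no hydrogen, while C6 bears one hydrogen.

The single bond between the carbonyl carbons is thus cut, and its two ends are attached across the ring double bond: C4 to C3, and C5 to C6. At the saddle point, the reacting atoms C3, C4, C5 and C6 form a ring of four atoms. The oxygen atoms, the amino group, the methyl groups and the methylene carbon take part in no bond change as drawn.

The product `C[C:4](=O)[C@@:3]1(C)C[C@H:6]1[C:5](N)=O` is a cyclopropane. Through its new bonds, C3 now bears an acetyl group beside its methyl group, and C6 bears the amide group beside its hydrogen.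

Geometries from B3LYP-D3(BJ)/def2-SVP; on them electronic energies in the gas phase, barriers from the separated molecules. From M06-2X/def2-TZVP to ωB97M-V/def2-TZVP this step's barrier goes from 49.2 kcal/mol to 48.3 kcal/mol: by -0.9 kcal/mol. Eight of ten of the 189 steps of its class computed alike show a move between -1.0 kcal/mol and +1.5 kcal/mol, with a median of +0.1 kcal/mol: this step lies inside that span. The class's median move, +0.1 kcal/mol, is small: what counts on a next step of this class computed alike is the allowance: the barrier at M06-2X/def2-TZVP with the median added came within 1.4 kcal/mol of the barrier at ωB97M-V/def2-TZVP in eight of ten or more of these steps. This step's own sum, 49.3 kcal/mol, misses its barrier at ωB97M-V/def2-TZVP by 1.0 kcal/mol: within the allowance; without the median added the miss is 0.9 kcal/mol; this step is one of the 189 steps counted.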